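Notes on this one, drawn structures before anything else: `C(#CC1([OH:5])CCCC1)c1ccc2nccc(-c3cn[nH]c3)c2c1.CC(C)[C:3](=O)[n+:4]1ccc(N2CCCC2)cc1.CC(=O)[O-:2]>>CC(C)[C:3](=O)[O:5]C1(C#Cc2ccc3nccc(-c4cn[nH]c4)c3c2)CCCC1.CC(=O)[OH:2].c1c[n:4]ccc1N1CCCC1`.

In the substrate, O5 carries H5 and sits on a cyclopentane ring carbon that also bears the alkyne. In the isobutyryl pyrrolidinopyridinium, C3 is the carbonyl carbon, bonded to the ring nitrogen N4, which carries the formal positive charge. The acetate carries its negative charge on O2. Across the arrow, O5-C3 forms and H5-O2 forms, while C3-N4 breaks and O5-H5 breaks. On the right stand an ester at O5, acetic acid and the neutral pyridine.

The change drawn is an acyl transfer from an acyl pyridinium ion to an alcohol, with a carboxylate taking the proton.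

The forecaster was shown the drawings, the bonds that change, the method and what was asked, but no number.

The barrier comes up for thought here. The forecaster pictured the reactants as a tightly bound ion pair. It expected some of that stabilisation to be given up at the transition state. The forecaster thought the charges would stay close together, and it judged the acyl pyridinium very electrophilic. The forecaster reasoned that proton transfer to acetate would supply a strong nucleophile. Those points should keep the barrier down. The forecaster reasoned that a tertiary carbinol carbon meeting a carbonyl with a branched isopropyl group would push the barrier up. It expected the slim alkynyl substituent to ease this a little.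

For the geometry, the forecaster pictured a tetrahedral arrangement at C3 with the proton largely transferred to acetate. It reasoned that O5 would have strong alkoxide character, so the forming O5-C3 bond should be fairly advanced. That bond should stay clearly longer than in the ester. The forecaster expected C3-N4 to stretch appreciably, since the electron-rich pyridine would leave readily. It expected a nearly balanced transition state, with the two bonds close in length and C3-N4 slightly the longer.

Coordinates and energies were obtained with OrbMol v2 (a neural network potential). The potential mimics ωB97M-V with def2-TZVPD. A small network taught on like steps at the potential's target DFT level adjusted the electronic energies and left the geometries unchanged.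

Energies now: barriers are counted from the reactant-side minimum, as gas-phase electronic energy; in that minimum the molecules form one complex.

For the step as drawn the calculation returns a 14.7 kcal/mol barrier; the blind forecast of 13.0 kcal/mol for the barrier was 1.7 kcal/mol too low. One conformer and arrangement of the partners was followed, and a lower one is not ruled out.

Beside that barrier stands a -8.2 kcal/mol reaction energy from start to end of the path, the products lying together as one complex.

GFN2-xTB yielded the bond orders, of Wiberg's kind.

Take the proton. Its two bonds show O5-H5 of length 0.99 Å at the start of the path and an H5-O2 distance of 0.98 Å at the path's product end. The saddle point has O5-H5 at 1.25 Å at the transition state beside H5-O2 of length 1.17 Å at the saddle point. In bond orders, the same picture gives an O5-H5 bond order of 0.35 and an H5-O2 bond order of 0.48. For the two bonds at C3, the computed values are an O5-C3 bond order of 0.34 and a C3-N4 bond order of 0.81.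

Now O5-C3, the forming bond, at an O5-C3 distance of 1.36 Å at the product end and an O5-C3 distance of 1.95 Å in the transition state. The forecast of 1.68 Å for O5-C3 ended up 0.27 Å too short.

On the leaving side, the optimised structures have a C3-N4 length of 1.48 Å in the path's first minimum and a C3-N4 distance of 1.53 Å in the transition structure; the guess of 1.72 Å for C3-N4 proved 0.19 Å too long. Zero-point energy is left out of the electronic energies, and a hydrogen moves in this step. The path ends with the pyridine off the carbon, and a shallow adduct in between cannot be ruled out at the reference level.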